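`O=[S:3]1(=O)[CH2:4][CH:5]=[C:9](c2ccc(Cl)cc2)[CH2:2]1>>O=[S:3]=O.Clc1ccc([C:9]([CH:5]=[CH2:4])=[CH2:2])cc1`

`O=[S:3]1(=O)[CH2:4][CH:5]=[CH:9][CH2:2]1>>O=[S:3]=O.[CH2:4]=[CH:5][CH:9]=[CH2:2]`

One class holds both reactions shown: taken from left to right as drawn, either one is a cheletropic loss of sulfur dioxide from a 3-sulfolene to a diene.

The single change between the two reactions is the group on C9: a 4-chlorophenyl group in the 4-chlorophenyl member, a hydrogen atom in the hydrogen member. Each left-hand side is one molecule, a five-membered ring of S3, C4, C5, C9 and C2, in which S3 carries two oxygen atoms and is bonded to the methylene carbons C4 and C2. Each right-hand side is two molecules: sulfur dioxide, which holds S3 and its two oxygen atoms, and an open-chain diene with the carbon chain C4, C5, C9, C2. In both reactions C4-S3 breaks and C2-S3 breaks, so the ring is gone. C4-C5 rises to a double bond, C9-C2 rises to a double bond, and C5-C9 drops to a single bond. C9 is thus itself an atom whose bonds change, and the varied group stands directly on it on both sides. On the left-hand side C9 is a member of the five-membered ring; on the right-hand side it is an inner carbon of the diene, with C5 and C2 as neighbours. Within the 4-chlorophenyl group, the chlorine atom stands on the phenyl carbon opposite the one bonded to C9, further off from the bonds that change.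

One definition serves both members: right-hand side less left-hand side, taken between the separate, relaxed molecules of the two sides; which member has the lower, that is the more negative, reaction energy is said only for differences above 1.0 kcal/mol; the four reaction energies are electronic energies, computed at B3LYP-D3(BJ)/def2-SVP; the structures of reactants and products were optimised once, in the gas phase, and both media use them. In the gas phase, 9.3 kcal/mol is computed as the reaction energy of the 4-chlorophenyl member, 6.0 kcal/mol as that of the hydrogen member; the difference comes to 3.3 kcal/mol, and the lower value belongs to the hydrogen member. The 4-chlorophenyl member's reaction energy in a conductor-like polarizable continuum model of acetonitrile amounts to 13.8 kcal/mol, the hydrogen member's to 9.8 kcal/mol; the hydrogen member's reaction energy is the lower of the two, by 4.0 kcal/mol. Run the hydrogen member's reaction forwards and the 4-chlorophenyl member's backwards, on paper: the energy of that exchange is the hydrogen member's reaction energy less the 4-chlorophenyl member's. From the gas phase to the conductor-like model of acetonitrile, +4.5 kcal/mol is the shift of the 4-chlorophenyl member's reaction energy and +3.8 kcal/mol that of the hydrogen member's; that takes the difference from -3.3 kcal/mol to -4.0 kcal/mol: a change of 0.7 kcal/mol. For this class the count runs over 365 pairs, which draw on 285 reactions: a pair's difference changes by a median of 0.5 kcal/mol, against 3.2 kcal/mol for a reaction energy alone, both as sizes; in eight pairs out of ten the change is 0.9 kcal/mol or less; of 269 pairs with a lower member in the gas phase, that member is still the lower in the conductor-like model of acetonitrile in 258, the other one in none, and the call is too close in 11; this pair is part of that count. If a further pair from the class is to be judged, take the difference as it stands in the gas phase and use that value in the conductor-like model of acetonitrile: eight pairs out of ten stay within 0.9 kcal/mol; in 258 of the 269 ranked pairs the lower member stays the same; single reaction energies are shifted at least twice as much, 3.2 kcal/mol against 0.5 kcal/mol in the median; the accuracy of the continuum model is not what these counts test. Held against that rule, this pair's difference changes by 0.7 kcal/mol, within the rule's 0.9 kcal/mol; the ranking is the same both times: the hydrogen member lies lower in the gas phase and in the conductor-like model of acetonitrile.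

How often such an estimate holds was counted on some computed cases of the class; for further cases it may hold less often.

B3LYP-D3(BJ)/def2-SVP puts the gas-phase reaction energies too low: on the same geometries ωB97M-V/def2-TZVP gives +18.4 kcal/mol for the 4-chlorophenyl member and +16.6 kcal/mol for the hydrogen member.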